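`C[C:7]#[N+:2][CH-:8][C:1](Oc1ccccc1)=[CH2:4]>>C[C:7]1=[N:2][CH:8]=[C:1](Oc2ccccc2)[CH2:4]1`

`C[Si](C)(C)[C:1](=[CH2:4])[CH-:8][N+:2]#[C:7]C>>C[Si](C)(C)[C:1]1=[CH:8][N:2]=[C:7](C)[CH2:4]1`

As drawn, from left to right, either reaction is a 1,5-electrocyclisation of a C-vinyl nitrile ylide.

The two structures differ at one position: the group on C1 is a phenoxy group in the phenoxy member and a trimethylsilyl group in the trimethylsilyl member, bound to C1 through oxygen in the one and through silicon in the other. Everything else is common to both reactants. Each is an open chain with a methyl group on C7, a triple bond from C7 to N2, single bonds from N2 to C8 and from C8 to C1, and a double bond from C1 to the methylene end C4. N2 carries the formal positive charge, and C8, which bears one hydrogen, the formal negative charge. In both reactions one bond forms, C7-C4, and none breaks. That new bond closes a ring. C7-N2 drops to a double bond, C1-C4 drops to a single bond, and C8-C1 rises to a double bond. C1 is neither end of the new bond, and it stands directly beside C4, one of the two atoms that gain a bond. Each product is a neutral five-membered ring of C7, N2, C8, C1 and C4, with the methyl group on C7, a methylene unit at C4, and the phenoxy or trimethylsilyl group on C1.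

The numbers compared are electronic energies in the gas phase; for either member a barrier is the height above the reactant at its lowest located minimum; at 1.0 kcal/mol or less a gap counts as too close to call; the energies at both levels rest on the geometries optimised at B3LYP-D3(BJ)/def2-SVP.

For the phenoxy member the barrier at B3LYP/def2-SVP is 14.9 kcal/mol, for the trimethylsilyl member it is 12.8 kcal/mol, a gap of 2.1 kcal/mol with the trimethylsilyl member as the lower.

The phenoxy member's barrier stands at 13.6 kcal/mol and the trimethylsilyl member's at 13.4 kcal/mol at B3LYP-D3(BJ)/def2-SVP; with 0.2 kcal/mol between the two, the barriers are too close to call.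

The barriers move by -1.3 kcal/mol for the phenoxy member and by +0.6 kcal/mol for the trimethylsilyl member between B3LYP/def2-SVP and B3LYP-D3(BJ)/def2-SVP; with its sign, as the trimethylsilyl member's barrier less the phenoxy member's, the gap reads -2.1 kcal/mol and then -0.2 kcal/mol: a move of 1.9 kcal/mol.

Taking the counted pairs of the class together, 112 pairs of 98 reactions, barriers move by 1.1 kcal/mol in the median, gaps by 0.4 kcal/mol, each taken without its sign; in eight of ten pairs the gap moves by 0.8 kcal/mol at most; among the 61 pairs with a called gap at B3LYP/def2-SVP the order is the same at B3LYP-D3(BJ)/def2-SVP for 47, the other way round for none and too close to call for 14; this pair is among those counted.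

Where a further pair of the class comes in, what the gap is at B3LYP/def2-SVP serves as the estimate at B3LYP-D3(BJ)/def2-SVP, and eight of ten stay within 0.8 kcal/mol of that; the barriers themselves move at least twice as far: 1.1 kcal/mol in the median against 0.4 kcal/mol; how true either level is lies outside these numbers.

The gap of this pair moves by 1.9 kcal/mol, which lies beyond the 0.8 kcal/mol that covers eight cases of ten; and the order that is called at B3LYP/def2-SVP cannot be called at B3LYP-D3(BJ)/def2-SVP.

How often such an estimate holds was counted on some computed cases of the class; for further cases it may hold less often.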